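`n1cnc2n(cnc2c1CSC[C@]([NH+:4]1CCCC1)([O-:6])OCC(F)(F)F)[C@H]1[C@H](O)[C@H](O)[C@@H](CO)O1.[c:5]1(cccc[nH:1]1)=[O:9]`

Two bonds to make, O6-H1 and H4-O9, and two to break, N4-H4 and N1-H1, in this drawing: `n1cnc2n(cnc2c1CSC[C@]([NH+:4]1CCCC1)([O-:6])OCC(F)(F)F)[C@H]1[C@H](O)[C@H](O)[C@@H](CO)O1.[c:5]1(cccc[nH:1]1)=[O:9]>>[C@](OCC(F)(F)F)([N:4]1CCCC1)(CSCc1c2c(n([C@@H]3O[C@H](CO)[C@H]([C@H]3O)O)cn2)ncn1)[OH:6].c1c[n:1][c:5]([OH:9])cc1`.

The step is a proton relay via 2-pyridone that turns a zwitterionic tetrahedral adduct into the neutral one.

I read the left side. O6 carries a formal minus charge and sits on the tetrahedral carbon. N4 carries a formal plus charge, sits on that same carbon, and holds H4. N4 also belongs to a saturated ring. The tetrahedral carbon bears two more groups: the trifluoroethoxy oxygen and a methylene bonded to sulfur. In the pyridone, H1 sits on N1. O9 is the carbonyl oxygen on C5, and C5 is bonded to N1.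

Now the right side. O6 bears the former H1, and N4 is neutral, with three bonds to carbon. O9 bears the former H4, N1 bears no hydrogen, and O9-C5 becomes a single bond. So the pyridone hands over one hydrogen and takes up another, and both formal charges are gone.

That gives me my questions. Is one hydrogen nearer its new partner than the other? How far has each bond changed at the saddle point? What is the barrier? Where does the step finish?

I take the reactant as my reference for the lengths. It has N4-H4 of length 1.05 Å at the path's reactant end and N1-H1 at 1.04 Å at the start of the path.

Now the saddle point, and the two new bonds. O6-H1 at the saddle point, 1.13 Å, is shorter than H4-O9, 1.39 Å.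

What about the two bonds that break? N1-H1 at the saddle point, 1.38 Å, is longer than N4-H4, 1.14 Å.

Lengths alone give me only part of the answer, and I turn to bond orders. For these, Wiberg bond orders were taken from GFN2-xTB.

I take the hydrogens one at a time. Around H1, the saddle point has an O6-H1 bond order of 0.53 in the transition state and an N1-H1 bond order of 0.33. Around H4, it has an N4-H4 bond order of 0.61 and an H4-O9 bond order of 0.27.

The pyridone ring has one more bond to check. C5 and O9 are drawn double on the left and single on the right, and between them the saddle point has an O9-C5 bond order of 1.36.

The geometry is done, and I move on to the energies. For these, counting starts at the minimum at the start of the path, with gas-phase electronic energy, save where noted; in that minimum the molecules lie together as one complex.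

The neural network potential OrbMol v2 produced both energies and geometries.

How high is the climb? This relay has a barrier that comes to 6.9 kcal/mol. The path started from a single initial conformer.

Where does the step finish? The calculation yields a -0.8 kcal/mol reaction energy between the minima at either end, where the products stay together as one complex. The potential was trained to match ωB97M-V with def2-TZVPD. To match DFT on steps of this kind, the energy of the saddle point was lowered by three tenths of a kcal/mol.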